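A: Read the reactant first, `C[C:7](/[N:9]=[N:2]\[NH2:5])=[CH:4]\N`. C7 carries a methyl group and the nitrogen N9. N9 is double-bonded to N2, and N2 holds the terminal amino group N5. On its other side C7 is double-bonded to C4, and C4 bears one hydrogen and an amino group of its own.

B: And the product?

A: `C[C:7](=[N+:9]=[N-:2])[CH:4](N)[NH2:5]`. N5 now sits on C4, so C4 carries two amino groups. N2 is left terminal, with a formal negative charge, and N9 has a formal positive one.

B: Which bonds must change for that?

A: N5-C4 forms and N5-N2 breaks. C7-C4 drops to a single bond, and C7-N9 rises to a double bond. The amino group travels from one end of the chain to the other in the same step.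

B: What shape does the saddle point take?

A: The reacting atoms C4, C7, N9, N2 and N5 form a ring of five atoms there. The saddle point and the minima on both sides were optimised at B3LYP-D3(BJ)/def2-SVP in the gas phase; the other levels are single points on those structures.

B: Then two questions stay open. How high is the barrier, and how much does the number depend on the level that is named with it?

A: The convention comes first: barriers are counted from the minimum at the reactant end of the path; unless something else is named they are given in electronic energy, in the gas phase, at B3LYP-D3(BJ)/def2-SVP.

B: Start with the shifts. What happens with the same basis set?

A: For this saddle point, going from B3LYP-D3(BJ)/def2-SVP to B3LYP/def2-SVP//B3LYP-D3(BJ)/def2-SVP, in electronic energy in the gas phase, moves the barrier, counted from the minimum at the reactant end of the path, by 0.3 kcal/mol, which counts as about the same.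

B: And for the remaining level?

A: Here going from B3LYP-D3(BJ)/def2-SVP to ωB97M-V/def2-TZVP//B3LYP-D3(BJ)/def2-SVP, in electronic energy in the gas phase, raises the barrier, counted from the minimum at the reactant end of the path, by 1.5 kcal/mol.

B: What are the barriers themselves, in the same order?

A: In the calculation, with the saddle point and the minima on both sides kept as optimised at B3LYP-D3(BJ)/def2-SVP, the barrier in electronic energy above the minimum at the reactant end of the path in the gas phase comes to 27.2 kcal/mol at B3LYP-D3(BJ)/def2-SVP, 27.5 kcal/mol at B3LYP/def2-SVP and 28.8 kcal/mol at ωB97M-V/def2-TZVP.

B: What does the step give back at the geometry's own level?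

A: The computed result is a reaction energy of -12.0 kcal/mol in electronic energy between the minima at the two ends of the path at B3LYP-D3(BJ)/def2-SVP in the gas phase.

B: And the two single points?

A: For the one there is a reaction energy of -12.0 kcal/mol in electronic energy between the minima at the two ends of the path at B3LYP/def2-SVP//B3LYP-D3(BJ)/def2-SVP in the gas phase.

B: The other?

A: It yields a reaction energy of -13.0 kcal/mol in electronic energy between the minima at the two ends of the path at ωB97M-V/def2-TZVP//B3LYP-D3(BJ)/def2-SVP in the gas phase.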